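What does exchanging one group on a single carbon do to the barrier of this rearrangement and to its transition state?

The hydroxymethyl member is drawn as `OC[C:6]([CH2:9][O:4][CH:5]=[CH2:2])=[CH2:8]>>OC[C:6](=[CH2:9])[CH2:8][CH2:2][CH:5]=[O:4]`, starting from `[CH2:2]=[CH:5][O:4][CH2:9][C:6](=[CH2:8])CO`. The 2-methoxyphenyl member starts from `[CH2:2]=[CH:5][O:4][CH2:9][C:6](=[CH2:8])c1ccccc1OC` and ends as `[CH2:9]=[C:6]([CH2:8][CH2:2][CH:5]=[O:4])c1ccccc1OC`. Only the group on C6 differs. In each member, C2-C8 forms and O4-C9 breaks in the same step. C5-O4 rises to a double bond and C2-C5 drops to a single bond. C9-C6 rises to a double bond and C6-C8 drops to a single bond. C6 keeps its three neighbours from start to end, so the varied group stands on a carbon that gains and loses no neighbour. That carbon is bonded to both C8 and C9, two of the carbons where a bond is made or lost.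

Does this exchange, one atom away from those two carbons, alter the barrier? The setting, unless another is named: electronic energy, ωB97M-V/def2-TZVP//B3LYP-D3(BJ)/def2-SVP, the gas phase, with a barrier measured from the reactant at its lowest located minimum. In the calculation, from the hydroxymethyl member to the 2-methoxyphenyl member the barrier in electronic energy above the reactant at its lowest located minimum at ωB97M-V/def2-TZVP//B3LYP-D3(BJ)/def2-SVP in the gas phase goes down by 1.1 kcal/mol, from 36.8 kcal/mol to 35.7 kcal/mol.

What does each transition state look like? The hydroxymethyl member has a boat transition state, with the reacting atoms in a ring of six atoms. The 2-methoxyphenyl member has a boat transition state, again with a ring of six reacting atoms.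

How far has each bond come at that point? The bond orders are of Wiberg's kind, in the IAO basis and the charges are IAO charges, at B3LYP-D3(BJ)/def2-SVP. The breaking bond O4-C9 stands at C9 and the forming bond C2-C8 stands at C8. Which of them has travelled further in each member? At the transition state of the hydroxymethyl member, O4-C9 is further along than C2-C8. In the other member's case, at the transition state of the 2-methoxyphenyl member, O4-C9 is further along than C2-C8.

Does the group on C6 alter the progress of these bonds, or the charges on the atoms that carry them? The two members are about the same in the share of its change in bond order that C2-C8 has made, the share of its change in bond order that O4-C9 has made, the charge on C2, the charge on O4, the charge on C9 and the charge on C8, all at the transition state.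

Where on the path does the saddle point stand? The transition state is central in both members.

Where does the step end for each member? At the products, the reaction energy in electronic energy between the reactant and the product, each at its lowest located minimum at ωB97M-V/def2-TZVP//B3LYP-D3(BJ)/def2-SVP in the gas phase for the hydroxymethyl member, -19.1 kcal/mol, is lower than that for the 2-methoxyphenyl member, -17.6 kcal/mol.

The barriers also come in a second comparison, where the barrier in electronic energy above the reactant at its lowest located minimum at B3LYP-D3(BJ)/def2-SVP in the gas phase for the hydroxymethyl member, 30.5 kcal/mol, and that for the 2-methoxyphenyl member, 30.0 kcal/mol, are about the same.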